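The bonds to be made and broken can be read from the reaction as drawn: `Clc1ccc([N:2]=[N+:4]=[N-:8])cc1.C[C:5]#[C:3]Br>>C[c:5]1[n:8][n:4][n:2](-c2ccc(Cl)cc2)[c:3]1Br`. As drawn, from left to right, this step is a 1,3-dipolar cycloaddition of an azide to an alkyne. Two bonds form, N2-C3 and N8-C5, and none of the bonds between the reacting atoms breaks. Three further bonds are drawn differently on the two sides: N2-N4, N4-N8 and C3-C5. The first reactant, `[N-:8]=[N+:4]=[N:2]c1ccc(Cl)cc1`, is an aryl azide. Its three nitrogen atoms make an unbranched chain running from N2 through N4 to N8. N2 is joined to the benzene ring, N4 is the middle atom with the formal positive charge, and N8 is the end atom with the formal negative charge. N2-N4 and N4-N8 are both drawn as double bonds. The benzene ring carries a chlorine atom on the carbon opposite the one joined to N2. The second reactant, `C[C:5]#[C:3]Br`, is a bromoalkyne with C3-C5 as its triple bond. C3 bears the bromine atom and C5 bears a methyl group, and neither carbon bears a hydrogen atom. In the product, `C[c:5]1[n:8][n:4][n:2](-c2ccc(Cl)cc2)[c:3]1Br`, the new bonds N2-C3 and N8-C5 close a five-membered ring of three nitrogen and two carbon atoms. N2 now bears the chlorophenyl group and lies next to C3, which bears the bromine atom, while N8 lies next to C5, which bears the methyl group. N4 and N8 bear only ring bonds, and the product is drawn with neutral atoms throughout. Gas phase, electronic energies, barriers from the separated molecules; the geometries come from B3LYP-D3(BJ)/def2-SVP. At M06-2X/def2-TZVP this step's barrier is 24.3 kcal/mol, at ωB97M-V/def2-TZVP 21.2 kcal/mol: a move by -3.1 kcal/mol. Of its class 125 steps are computed alike: for them that move has a median of -2.7 kcal/mol, and eight of ten lie between -3.2 kcal/mol and -2.3 kcal/mol: this step lies inside that span. Add the class's median to a barrier at M06-2X/def2-TZVP: in eight of ten or more of these steps the sum lay within 0.5 kcal/mol of the barrier at ωB97M-V/def2-TZVP; on a next step of the class allow for as much. Held against this step: the sum, 21.6 kcal/mol, lies 0.4 kcal/mol from the barrier at ωB97M-V/def2-TZVP, 21.2 kcal/mol: inside the allowance.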